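`C[C:9](=[O:6])[O:8][C:4](C)(c1ccccc1)[CH3:1]>>C[C:9]([OH:6])=[O:8].C[C:4](c1ccccc1)=[CH2:1]`

`C[C:9](=[O:6])[O:8][C:4](C)(C=O)[CH3:1]>>C[C:9]([OH:6])=[O:8].C[C:4](C=O)=[CH2:1]`

Read from left to right, both reactions drawn here are of one class: each is an ester pyrolysis (syn elimination of an acid from a carboxylic or carbonic ester).

One group differs: on C4 the phenyl member carries a phenyl ring and the formyl member a formyl group. C4 is a reacting atom: it holds O8 in the reactant and ends up doubly bonded to C1. The changed group is attached straight to C4, and none of its own atoms takes part in a drawn bond change.

Each reactant is an acetate ester. The acetyl carbon C9 carries the carbonyl oxygen O6 and the ester oxygen O8, and O8 is bonded to C4, a carbon with no hydrogen that also bears two methyl groups. One of those methyl carbons is C1, and H1 is one of its hydrogens.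

Both reactions do the same thing to these atoms. The H1-O6 bond forms, and the H1-C1 and C4-O8 bonds break. C1-C4 rises to a double bond, O8-C9 rises to a double bond, and C9-O6 drops to a single bond. H1, O6, C9, O8, C4 and C1 make up a ring of six atoms at the transition state.

Each member gives two products: acetic acid, with the former H1 on O6, and an alkene with a methylene end at C1. C4 of that alkene keeps its other methyl group, plus the phenyl ring in the phenyl member and the formyl group in the formyl member.

At 1.0 kcal/mol or less a gap counts as too close to call; for either member a barrier is the height above the reactant at its lowest located minimum; both kinds of energy rest on the geometries computed at B3LYP-D3(BJ)/def2-SVP, and the harmonic frequencies are computed there too; every barrier below is computed at B3LYP-D3(BJ)/def2-SVP in the gas phase; for the free energies every molecule counts as an ideal gas at 1 atm and 298.15 K.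

In electronic energy, the phenyl member has a barrier of 37.9 kcal/mol and the formyl member one of 43.2 kcal/mol: the phenyl member has the lower barrier, by 5.3 kcal/mol.

The barriers in free energy are 33.1 kcal/mol for the phenyl member and 38.5 kcal/mol for the formyl member: the two lie 5.4 kcal/mol apart, and the phenyl member has the lower barrier.

Going from electronic energy to free energy, the barrier of the phenyl member moves by -4.8 kcal/mol, that of the formyl member by -4.7 kcal/mol; the formyl member's barrier less the phenyl member's makes a gap of +5.3 kcal/mol before the change and of +5.4 kcal/mol after, a move of 0.1 kcal/mol.

For the 195 pairs counted in this class, which 216 reactions make up, the sizes of the moves have these medians: 4.7 kcal/mol for a barrier, 0.5 kcal/mol for a gap; for eight of ten gaps the move is 1.1 kcal/mol or less; of the 136 pairs whose gap is called in electronic energy, the order in free energy is the same in 125, the reverse in none and too close to call in 11; the count takes in this pair too.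

If a further pair of this class is in question, carry the gap over from electronic energy to free energy unchanged and allow 1.1 kcal/mol, which covers eight cases of ten; a barrier by itself moves by 4.7 kcal/mol in the median, at least twice as far as a gap (0.5 kcal/mol); how true the harmonic treatment is lies outside these numbers.

The gap of this pair moves by 0.1 kcal/mol, which lies within the 1.1 kcal/mol that covers eight cases of ten; the phenyl member has the lower barrier in electronic energy and in free energy alike: the order holds.

How often such an estimate holds was counted on some computed cases of the class; for further cases it may hold less often.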